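What can be trusted before any number arrives? Only the drawing. In the ethyl member, `CC/[CH:2]=[N+:9](/C)[CH2-:3].C/[CH:8]=[CH:5]\CC#N>>CC[C@@H:2]1[N:9](C)[CH2:3][C@@H:8](C)[C@H:5]1CC#N`, C2 carries an ethyl group and one hydrogen, N9 carries a methyl group, and C3 is a plain methylene end. On the alkene, C5 carries a cyanomethyl group and C8 a methyl group. C2-C5 and C3-C8 are the two bonds that form, and a ring of five atoms closes. The methyl member, `C/[N+:9]([CH2-:3])=[CH:2]/C.C/[CH:8]=[CH:5]\CC#N>>C[N:9]1[CH2:3][C@@H:8](C)[C@@H:5](CC#N)[C@@H:2]1C`, is drawn alike, with a methyl group on C2 in place of the ethyl group. The varied group sits directly on C2, an atom of the forming bond C2-C5.

Should one extra methylene at that position matter at all? The forecaster reasoned that methyl and ethyl would be nearly equivalent donors. It expected the frontier orbitals of the ylide to stay nearly unchanged. It expected the extra methylene to rotate away from the incoming alkene. The forecaster thought that the longer chain might pick up a slight attraction to the alkene. A slight extra presence of the ethyl group near C2-C5 should oppose that attraction. The forecaster expected the two barriers to come out about the same, with the methyl member very slightly lower. It also guessed a figure for the gap between them.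

Unless something else is named, barriers are counted from the separated molecules and given in electronic energy, in the gas phase, at ωB97M-V/def2-TZVP//B3LYP-D3(BJ)/def2-SVP. The members are compared by their endo transition states, and the exo ones are left out. On the ordering of the two barriers, the blind forecast that the two barriers would come out about the same does not hold: the barrier in electronic energy above the separated molecules at ωB97M-V/def2-TZVP//B3LYP-D3(BJ)/def2-SVP in the gas phase for the methyl member, 2.1 kcal/mol, is higher than that for the ethyl member, 0.7 kcal/mol. The blind forecast of 0.4 kcal/mol for the gap between the two barriers in electronic energy above the separated molecules at ωB97M-V/def2-TZVP//B3LYP-D3(BJ)/def2-SVP in the gas phase came out 1.0 kcal/mol too small. In the calculation, the barrier in electronic energy above the separated molecules at ωB97M-V/def2-TZVP//B3LYP-D3(BJ)/def2-SVP in the gas phase of the methyl member lies 1.4 kcal/mol above that of the ethyl member.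

What, then, has to be known about the two transition states? A convention comes in here: charges are IAO charges and bond orders are Wiberg bond orders in the IAO basis, at B3LYP-D3(BJ)/def2-SVP. The varied group stands on C2. The bond to ask about is C2-C5, set against C3-C8 at the other end of the dipole. Has either member let one of these two bonds run out of step with the other? C3-C8 and C2-C5 are about equally far along at the transition state of the ethyl member, and at the transition state of the methyl member, C3-C8 and C2-C5 are about equally far along. Where on the path do the two saddle points stand? The transition state is early in both members. What else could separate the members at that point: the progress of the forming bonds, the charges on the four carbons, the synchronicity? The two members are about the same in the mean share of their change in bond order that the two forming bonds have made, the charge on C2, the charge on C3, the charge on C5, the charge on C8 and the synchronicity, all at the transition state.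

Then the end of the step has to be checked. Does the product side separate them? The reaction energy in electronic energy between the separate, relaxed molecules of the two sides at ωB97M-V/def2-TZVP//B3LYP-D3(BJ)/def2-SVP in the gas phase for the ethyl member, -72.9 kcal/mol, and that for the methyl member, -72.4 kcal/mol, are about the same. One question remains: does the order of the barriers hang on the energy method? The energies from the geometry step offer a check, in which the barrier in electronic energy above the separated molecules at B3LYP-D3(BJ)/def2-SVP in the gas phase for the ethyl member, -3.2 kcal/mol, is lower than that for the methyl member, -2.1 kcal/mol.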